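Two bonds have to break in `C[C@@:5]12[N:9]=[N:2][C@@H:4]([N:6]=[N:10]1)[C:8](CO)=[C:3]2C>>C[c:5]1[n:9][n:2][cH:4][c:8](CO)[c:3]1C.[N:6]#[N:10]`: C5-N10 and N6-C4. None is drawn as forming.

What do the structures say about those two bonds? C5 and C4 are the bridgeheads of the reactant, and three bridges of two atoms each join them: N9 and N2, N10 and N6, C3 and C8. C5 carries a methyl group, C4 a hydrogen, C3 a second methyl group and C8 the hydroxymethyl group. Cutting C5-N10 and N6-C4 frees the bridge of N10 and N6, which leaves as `[N:6]#[N:10]`. N10-N6, drawn double in the reactant, rises to a triple bond. C5, N9, N2, C4, C8 and C3 stay behind as the six-membered ring of `C[c:5]1[n:9][n:2][cH:4][c:8](CO)[c:3]1C`. C5-N9, C5-C3, C4-N2 and C4-C8 are drawn single in the reactant, and each gains double-bond character in that ring. The step drawn here, read from left to right, is a retro-Diels-Alder loss of dinitrogen from the bicyclic adduct of an azine and an alkyne.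

Where do the energies come from? The saddle point and the minima on both sides were optimised at B3LYP-D3(BJ)/def2-SVP, and every other level below is a single point on those geometries. Two questions are open: how high is the barrier at that level, and how far does the number differ at the others?

How high is the climb from the bicyclic reactant to the saddle point? What follows is electronic energy at B3LYP-D3(BJ)/def2-SVP in the gas phase, with each barrier counted from the reactant at its lowest located minimum, wherever nothing else is named. The calculation finds a barrier that comes to 2.0 kcal/mol above the reactant at its lowest located minimum, in electronic energy at B3LYP-D3(BJ)/def2-SVP in the gas phase. The loss of the nitrogen molecule carries a -58.2 kcal/mol reaction energy between the separate, relaxed molecules of the two sides, in electronic energy at B3LYP-D3(BJ)/def2-SVP in the gas phase.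

What comes out when the basis set alone is exchanged? Single points on the same structures yield a barrier that comes to 2.0 kcal/mol above the reactant at its lowest located minimum, in electronic energy at B3LYP-D3(BJ)/6-31G(d)//B3LYP-D3(BJ)/def2-SVP in the gas phase. For the whole step they yield a -56.3 kcal/mol reaction energy between the separate, relaxed molecules of the two sides, in electronic energy at B3LYP-D3(BJ)/6-31G(d)//B3LYP-D3(BJ)/def2-SVP in the gas phase. How far apart do those two barriers stand? Going from B3LYP-D3(BJ)/def2-SVP to B3LYP-D3(BJ)/6-31G(d)//B3LYP-D3(BJ)/def2-SVP, in electronic energy in the gas phase, moves the barrier, counted from the reactant at its lowest located minimum, by 0.0 kcal/mol: the two values count as about the same.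

What comes out when the basis set stays and another functional takes over? This time the single points yield a barrier that comes to 3.5 kcal/mol above the reactant at its lowest located minimum, in electronic energy at ωB97X-D/def2-SVP//B3LYP-D3(BJ)/def2-SVP in the gas phase. The whole step then carries a -58.0 kcal/mol reaction energy between the separate, relaxed molecules of the two sides, in electronic energy at ωB97X-D/def2-SVP//B3LYP-D3(BJ)/def2-SVP in the gas phase. And the distance from the barrier at the level of the geometries? Going from B3LYP-D3(BJ)/def2-SVP to ωB97X-D/def2-SVP//B3LYP-D3(BJ)/def2-SVP, in electronic energy in the gas phase, raises the barrier, counted from the reactant at its lowest located minimum, by 1.5 kcal/mol.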